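For the step `C[N:8](C)Cc1ccco1.CO[CH2:1][Br:6]>>CO[CH2:1][N+:8](C)(C)Cc1ccco1.[Br-:6]`, how high is the barrier, how long are N8-C1 and C1-Br6 at the transition state, and what kind of transition state is it?

On seeing the structures the forecaster thought that the tertiary amine nitrogen N8 would attack C1 from the backside and drive bromide out. As drawn, from left to right, this step is a Menshutkin reaction (an amine with an alkyl halide). Partner A is `C[N:8](C)Cc1ccco1`, which bears N8, and partner B is `CO[CH2:1][Br:6]`, which bears C1 and Br6. In partner A, N8 carries two methyl groups and a methylene that leads to the furan ring. In partner B, C1 carries the ether oxygen and Br6. Two bonds must change: N8-C1 forms and C1-Br6 breaks.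

The lone pair of the oxygen should help to carry the positive charge building at C1 as the carbon-bromine bond stretches. The forecaster expected this participation of the oxygen to lower the barrier. The forecaster judged bromide a good leaving group. The forecaster pictured a dissociative transition state with C1-Br6 stretched and N8-C1 still long. The forecaster concluded that a step running downhill with an electrophile activated by oxygen should have an early transition state.

Calculated quantities come next, starting from the separate partners. Partner A offers the HOMO of partner A at -6.0 eV at B3LYP-D3(BJ)/ma-def2-SVP (with p functions on hydrogen), and partner B offers the LUMO of partner B at -0.9 eV at B3LYP-D3(BJ)/ma-def2-SVP (with p functions on hydrogen). The gap from the HOMO of partner B to the LUMO of partner A at B3LYP-D3(BJ)/ma-def2-SVP (with p functions on hydrogen), 7.5 eV, is larger than the gap from the HOMO of partner A to the LUMO of partner B at B3LYP-D3(BJ)/ma-def2-SVP (with p functions on hydrogen), 5.1 eV.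

The energy of the step is the next question. Energies are given in free energy (low modes after Grimme, 1 M) at PBE0-D3(BJ)/def2-TZVP//B3LYP-D3(BJ)/ma-def2-SVP (with p functions on hydrogen) in a conductor-like polarizable continuum model of acetonitrile, unless something else is named, and a barrier is counted from the separated molecules; the geometries were optimised in that medium too. For the climb to the transition state the calculation arrives at a barrier in free energy (low modes after Grimme, 1 M) above the separated molecules at PBE0-D3(BJ)/def2-TZVP//B3LYP-D3(BJ)/ma-def2-SVP (with p functions on hydrogen) in a conductor-like polarizable continuum model of acetonitrile that comes to 13.4 kcal/mol. The blind forecast of 11.0 kcal/mol for the barrier in free energy (low modes after Grimme, 1 M) above the separated molecules at PBE0-D3(BJ)/def2-TZVP//B3LYP-D3(BJ)/ma-def2-SVP (with p functions on hydrogen) in a conductor-like polarizable continuum model of acetonitrile lies 2.4 kcal/mol under the calculated value. For the step as a whole the calculation puts down a reaction energy of -11.2 kcal/mol in free energy (low modes after Grimme, 1 M) between the separate, relaxed molecules of the two sides at PBE0-D3(BJ)/def2-TZVP//B3LYP-D3(BJ)/ma-def2-SVP (with p functions on hydrogen) in a conductor-like polarizable continuum model of acetonitrile.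

The transition state itself comes now, and the optimised structure has a single imaginary frequency of 228i cm-1. In that mode, N8-C1 makes up 48% of the stretching of the two forming and breaking bonds in the imaginary mode, and C1-Br6 makes up 52% of the stretching of the two forming and breaking bonds in the imaginary mode. The bond that breaks opens the path as C1-Br6 at 2.09 Å at the reactant end of the path, and the saddle point shows C1-Br6 at 2.46 Å at the transition state. The forecast of 2.50 Å for C1-Br6 is 0.04 Å longer than the calculated value and counts as a hit. The bond that forms appears in the same structure as N8-C1 at 2.57 Å. As for this forming bond, the forecast of 2.20 Å for N8-C1 is 0.37 Å shorter than the calculated value. The path ends with N8-C1 at 1.53 Å at the product end of the path.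

How the electrons and the bonds stand at this point needs charges and bond orders. The charges are IAO charges and the bond orders are of Wiberg's kind, in the IAO basis, at B3LYP-D3(BJ)/ma-def2-SVP (with p functions on hydrogen). On the leaving atom the path leads from a charge of -0.27 e on Br6 at the reactant end of the path to a charge of -0.62 e on Br6 at the transition state. On the attacking atom it leads from a charge of -0.23 e on N8 at the reactant end of the path to a charge of -0.20 e on N8 at the transition state. Between the two molecules, partner A has given up 0.11 e of charge at the transition state, and partner B has taken up 0.11 e of charge at the transition state.

Bringing the two partners into their transition-state shapes has its price. The electronic distortion energy of partner B at B3LYP-D3(BJ)/ma-def2-SVP (with p functions on hydrogen) in a conductor-like polarizable continuum model of acetonitrile, 5.5 kcal/mol, is larger than that of partner A, 0.3 kcal/mol. Set beside these costs stands an electronic interaction energy of -7.3 kcal/mol between the two distorted partners at the transition state at B3LYP-D3(BJ)/ma-def2-SVP (with p functions on hydrogen) in a conductor-like polarizable continuum model of acetonitrile.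

The last question is how far the bonds have come. Along the path the bonds change in one stage. The computed structure has N8-C1 with a bond order of 0.12 at the transition state and C1-Br6 with a bond order of 0.47. In terms of progress, N8-C1 has covered 11% of the way to its product bond order, and C1-Br6 has covered 44% of the way to its product bond order. On average the two forming and breaking bonds stand at 27% of their change in bond order. On the look of the saddle point, the blind forecast that the transition state would be early holds: this is an early transition state.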